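In `C[C:3]#[CH:2].COC(OC)[S:6][OH:1]>>COC(OC)[S@@:6]([C:3](C)=[CH2:2])=[O:1]`, C2-H1 and C3-S6 form and O1-H1 breaks. The step drawn here, read from left to right, is a syn addition of a sulfenic acid to an alkyne over five centres, giving the vinyl sulfoxide. Partner A is `[CH:2]#[C:3]C`, which bears C2 and C3, and partner B is `COC(OC)[S:6][OH:1]`, which bears O1, S6 and H1.

What can be read off the drawing? H1 has to travel from O1 to C2, the terminal carbon, which already carries a hydrogen of its own. C3 bears the methyl group, and S6 bears the carbon with the two methoxy groups. O1 stays bonded to S6 on both sides, and that bond goes from single to double. C2-C3 is drawn triple on the left and double on the right. The drawing leaves several things open. Is there an intermediate on the way? How far has each bond travelled at the top of the path? Which partner gives up electrons, and what does the bending cost?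

The intermediate comes first, because everything else rests on it. The path has a single stage. How long are the three bonds at the saddle point? The optimised structure has 1.43 Å for C2-H1 and 2.41 Å for C3-S6 and 1.17 Å for O1-H1 at the transition state. The ends of the path supply the yardstick: O1-H1 at 0.98 Å at the reactant end of the path, C2-H1 at 1.09 Å at the product end of the path and C3-S6 at 1.83 Å. Is this a genuine saddle point? The structure has a single imaginary frequency of 966i cm-1. Which atoms carry that motion? Of the stretching of the three forming and breaking bonds in the imaginary mode, C2-H1 makes up 53%, and of the stretching of the three forming and breaking bonds in the imaginary mode, C3-S6 makes up 1%.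

Progress needs a measure, and the bond orders are of Wiberg's kind, in the IAO basis and the charges are IAO charges, at B3LYP-D3(BJ)/def2-SVP. How far has each bond come? C2-H1 has made 39% of its change in bond order at the transition state, C3-S6 has made 41% of its change in bond order, and O1-H1 has made 39% of its change in bond order. The old triple bond stands at a bond order of 2.36 for C2-C3. Do the two bonds of the moving hydrogen keep pace with each other? Along the path O1-H1 and C2-H1 change together, and O1-H1 and C2-H1 are about equally far along at the transition state. Where between the two ends does this structure lie? The three forming and breaking bonds have made 40% of their change in bond order on average at the transition state, and this is an early transition state.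

Which way does charge run between the partners? Partner B has given up 0.12 e of charge at the transition state, and partner A has taken up 0.12 e of charge at the transition state.

Now the price of reaching this point. Here the level is ωB97M-V/def2-TZVP//B3LYP-D3(BJ)/def2-SVP in the gas phase, energies are told in electronic energy and a barrier is measured from the separated molecules, save where something else is named. How high is the climb? The calculation gives a barrier that comes to 15.6 kcal/mol in electronic energy above the separated molecules at ωB97M-V/def2-TZVP//B3LYP-D3(BJ)/def2-SVP in the gas phase. Beside it stands a barrier that comes to 8.0 kcal/mol in electronic energy above the separated molecules at B3LYP-D3(BJ)/def2-SVP in the gas phase. What does it cost to bend each partner into shape? The electronic distortion energy of partner B at B3LYP-D3(BJ)/def2-SVP in the gas phase, 23.1 kcal/mol, is larger than that of partner A, 18.6 kcal/mol. Set against those costs is an electronic interaction energy of -33.8 kcal/mol between the two distorted partners at the transition state at B3LYP-D3(BJ)/def2-SVP in the gas phase. Where does the step end? The vinyl sulfoxide lies at a reaction energy of -27.9 kcal/mol in electronic energy between the separate, relaxed molecules of the two sides at ωB97M-V/def2-TZVP//B3LYP-D3(BJ)/def2-SVP in the gas phase.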